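`CC(=O)OC[c:3]1[n:4][n:9][n:2](C)[n:6]1`

Take the bonds at C3, N4, N9 and N2 in this reaction, and ask which have to be made and which have to be broken: `CC(=O)OC[c:3]1[n:4][n:9][n:2](C)[n:6]1>>CC(=O)OC[C:3]#[N+:6][N-:2]C.[N:4]#[N:9]`. As drawn, from left to right, this step is a loss of dinitrogen from a 2-substituted tetrazole to a nitrile imine. Start on the left. You have a five-membered ring of one carbon and four nitrogens; walk round it and you meet C3, N4, N9, N2 and N6, and N6 closes back onto C3. N2 carries a methyl group. C3 carries a methylene group, and that methylene is bonded to the oxygen of an acetate ester. Which bonds break? C3-N4 and N2-N9, both in the ring. Which bonds form between atoms that were apart? None. What do you find on the right? N4 and N9 stand alone as dinitrogen, drawn with a triple bond between them. The other product is an open chain: C3 is triply bonded to N6, and N6 is bonded to N2. N6 has a formal positive charge and N2 a formal negative one. The barriers told here are electronic energies, all at B3LYP-D3(BJ)/def2-SVP; the geometries are those optimised in the gas phase, and a solvent model enters by single-point energies on them; every barrier is taken from the reactant at its lowest located minimum. For this step a barrier of 47.6 kcal/mol in a conductor-like polarizable continuum model of acetonitrile stands beside one of 48.6 kcal/mol in the SMD (solvation model based on density) continuum model of acetonitrile, a shift of +1.0 kcal/mol with the change of model. Among the steps counted for the class, 274 in all, the barrier shifts by a median of +1.1 kcal/mol, in eight of ten steps by +0.7 kcal/mol to +1.3 kcal/mol; this step belongs to those counted and lies within that span. For a further step that belongs to this class, to get the barrier in the SMD model of acetonitrile, add 1.1 kcal/mol to the one in the conductor-like model of acetonitrile, the margin being 0.4 kcal/mol (so far does the span reach from its median); the margin tells how well the one model's barrier can stand in for the other's, nothing on either model's accuracy. With this step's own numbers the rule reads 47.6 kcal/mol plus 1.1 kcal/mol, or 48.7 kcal/mol, beside 48.6 kcal/mol computed in the SMD model of acetonitrile, and that leaves 0.1 kcal/mol, inside the margin; had nothing been added, 1.0 kcal/mol would lie between the two.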